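Student: For the step `[H]/N=[C:5](/N)[CH:9](C)[C:4](O)=[CH2:7]>>[H]/N=[C:5](/N)[CH2:7]/[C:4](O)=[CH:9]/C`, how high is the barrier, and what does the transition state look like?

Tutor: Seeing only the structures, the forecaster thought of a sigmatropic migration of the amidine carbon C5 across a three-carbon allylic unit. You can follow that reading on the drawing, atom by atom. On the left of the arrow, C5 carries two nitrogens and is bonded to C9. C9 bears a methyl group and is bonded to C4. C4 bears the hydroxyl group and a double bond to the methylene end, C7. On the right of the arrow, C5 is bonded to C7, and C4 has its double bond to C9. The hydroxyl group stays on C4, the methyl group stays on C9, and both nitrogens stay on C5. C5-C9 breaks and C7-C5 forms in the same step. C4-C9 rises to a double bond, and C7-C4 drops to a single bond.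

Now for the forecaster's reasoning on the barrier. The forecaster reasoned that a concerted carbon shift of this kind would be orbitally awkward. It thought that the suprafacial path with retention at C5 would be unfavourable. It judged that the short three-carbon span could not comfortably take an antarafacial geometry. It reasoned that the pi system of the trigonal C5 could partly bridge the two termini, but that this would only soften the problem. The forecaster expected a barrier in the range of forbidden-type carbon migrations.

The look of the transition state came next in its reasoning. The forecaster pictured C5 bonded to both termini at the transition state. It judged the rearrangement to be nearly degenerate. It reasoned that such a step should pass through a near-symmetric, central transition state. The forecaster expected two partial bonds to C5 of close length, with C5-C9 slightly shorter than C7-C5.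

Let us take the calculation in the same order, with the energy at the start and then the geometry and the bond orders. What follows is electronic energy at ωB97M-V/def2-TZVP on geometries from B3LYP-D3(BJ)/def2-SVP in the gas phase wherever nothing else is named, with each barrier counted from the minimum at the reactant end of the path. How high is the climb? The calculation gives a barrier of 83.6 kcal/mol in electronic energy above the minimum at the reactant end of the path at ωB97M-V/def2-TZVP//B3LYP-D3(BJ)/def2-SVP in the gas phase. The blind forecast of 44.0 kcal/mol for the barrier in electronic energy above the minimum at the reactant end of the path at ωB97M-V/def2-TZVP//B3LYP-D3(BJ)/def2-SVP in the gas phase came out 39.6 kcal/mol too low. For the step as a whole, the calculation has a reaction energy of -1.4 kcal/mol in electronic energy between the minima at the two ends of the path at ωB97M-V/def2-TZVP//B3LYP-D3(BJ)/def2-SVP in the gas phase.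

Next, the saddle point itself. The optimised structure has a single imaginary frequency of 710i cm-1. Of the stretching of the two forming and breaking bonds in the imaginary mode, C7-C5 makes up 55%. At the transition state the reacting atoms C5, C9, C4 and C7 form a ring of four atoms.

Take the breaking bond now, from one end of its journey to the saddle point. The calculated geometry runs from C5-C9 measuring 1.54 Å at the reactant end of the path to C5-C9 measuring 2.22 Å at the transition state. The forecast of 2.15 Å for C5-C9 came out 0.07 Å too short, which counts as a hit. The forming bond comes next, with C7-C5 measuring 2.22 Å. The forecast of 2.20 Å for C7-C5 came out 0.02 Å too short, which counts as a hit. Its journey ends with C7-C5 measuring 1.53 Å at the product end of the path.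

Lengths tell us where the atoms are, so let us ask about the bonding as well. Bond orders are Wiberg bond orders in the IAO basis and charges are IAO charges, at B3LYP-D3(BJ)/def2-SVP. Around the enol frame the saddle point carries a bond order of 1.23 for C4-C9 at the transition state and a bond order of 1.27 for C7-C4. What about the charges on the three carbons that carry the shift? On the migrating carbon, a charge of 0.26 e on C5 at the reactant end of the path stands beside a charge of 0.33 e on C5 at the transition state. At the carbon being left, a charge of -0.15 e on C9 at the reactant end of the path stands beside a charge of -0.31 e on C9 at the transition state. At the methylene end, a charge of -0.37 e on C7 at the reactant end of the path stands beside a charge of -0.45 e on C7 at the transition state.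

That leaves the two bonds at C5, the heart of your question. The saddle point has a bond order of 0.26 for C5-C9 and a bond order of 0.30 for C7-C5. C5-C9 has covered 74% of the way to its product bond order. C7-C5 has covered 30% of the way to its product bond order. C5-C9 is further along than C7-C5 at the transition state, with a synchronicity of 0.58 at the transition state. Along the path the bonds change in one stage. On average the two forming and breaking bonds stand at 52% of their change in bond order at the transition state. The blind forecast that the transition state would be central holds: the saddle point is central.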